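`C[Si](C)(C)O[C:3](C)(C)[C:9](=O)[N:4]=[N+:8]=[N-:2]>>C[Si](C)(C)O[C:3](C)(C)[N:4]=[C:9]=O.[N:8]#[N:2]`

`CC(=O)N(C)[C:3](C)(C)[C:9](=O)[N:4]=[N+:8]=[N-:2]>>CC(=O)N(C)[C:3](C)(C)[N:4]=[C:9]=O.[N:8]#[N:2]`

The two reactions shown share their class: either one, taken from left to right as drawn, is a Curtius rearrangement.

One group separates the two drawings: the trimethylsiloxy member carries a trimethylsiloxy group on C3, and the acetyl(methyl)amino member carries an acetyl(methyl)amino group at that position. The left-hand side of each reaction is a single molecule, an acyl azide. In it, C3 is bonded to the carbonyl carbon C9, C9 is bonded to N4, and N4 begins the azide chain that runs through N8 to N2. The right-hand side is two molecules, an isocyanate and dinitrogen. For both members, the right-hand side has a new bond, C3-N4, that the left-hand side lacks. C3-C9 and N4-N8 are gone. C9-N4 rises to a double bond, and this gives the isocyanate its chain of N4, C9 and the oxygen. N8-N2, drawn double on the left, is the triple bond of dinitrogen on the right. The changed group is bonded directly to C3 on both sides, through its oxygen in the trimethylsiloxy member and through its nitrogen in the acetyl(methyl)amino member. It therefore stands on an atom whose bonds change, with C9 as the neighbour on the left and N4 as the neighbour on the right.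

Lower means more negative or less positive, and a lower member is named only where the two differ by more than 1.0 kcal/mol; reactants and products keep their gas-phase structures, and the solvent model is applied to these in a single-point calculation; neither the kind of energy nor the level changes: each number is an electronic reaction energy at B3LYP-D3(BJ)/def2-SVP; one definition serves both members: right-hand side less left-hand side, taken between the separate, relaxed molecules of the two sides.

Taken in the gas phase, the reaction energy is -48.6 kcal/mol in the trimethylsiloxy member's case and -44.1 kcal/mol in the acetyl(methyl)amino member's; the trimethylsiloxy member's reaction energy is the lower of the two, by 4.5 kcal/mol.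

The trimethylsiloxy member's reaction energy in a conductor-like polarizable continuum model of toluene amounts to -48.5 kcal/mol, the acetyl(methyl)amino member's to -42.7 kcal/mol: a difference of 5.8 kcal/mol, and the trimethylsiloxy member lies lower.

The difference, the acetyl(methyl)amino member's reaction energy less the trimethylsiloxy member's, is itself a reaction energy: that of a formal exchange, the acetyl(methyl)amino member's reaction run forwards and the trimethylsiloxy member's run backwards.

The step from the gas phase to the conductor-like model of toluene changes the reaction energy of the trimethylsiloxy member by +0.1 kcal/mol and that of the acetyl(methyl)amino member by +1.4 kcal/mol; with its sign, the difference is +4.5 kcal/mol before and +5.8 kcal/mol after the change, 1.3 kcal/mol apart.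

In this class, where 297 pairs of 203 reactions are counted, 0.2 kcal/mol is the median size of a difference's change, 0.3 kcal/mol that of a reaction energy's shift; in eight pairs out of ten the change is 0.5 kcal/mol or less; a lower member is named in the gas phase in 148 pairs; in the conductor-like model of toluene that member stays lower in 139, gives way in none, and the call is too close in 9; that count includes this pair.

Given a further pair from this class, no correction is applied: the difference in the gas phase is taken over in the conductor-like model of toluene, and eight times out of ten that misses by 0.5 kcal/mol or less; in 139 of the 148 ranked pairs the lower member stays the same; one reaction energy alone shifts by 0.3 kcal/mol in the median, more than the 0.2 kcal/mol of a difference but short of double; what is measured is the change of medium, not the error of the continuum model.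

Held against that rule, this pair's difference changes by 1.3 kcal/mol, outside the rule's 0.5 kcal/mol; and the trimethylsiloxy member keeps the lower reaction energy from the gas phase to the conductor-like model of toluene.

How often such an estimate holds was counted on some computed cases of the class; for further cases it may hold less often.

With the geometries unchanged, a better level, ωB97M-V/def2-TZVP, gives gas-phase reaction energies of -58.6 kcal/mol for the trimethylsiloxy member and -53.2 kcal/mol for the acetyl(methyl)amino member.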